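Both paths start from the same molecule, `COC(OC)[C@@:7]1(C)[CH2:5][C:8](=O)[O:3]1`. I look at its ring. The ring has four members. It is a lactone ring, closed through the ester oxygen. Walking round it I meet C7, C5, C8 and O3, and then C7 again. C7 carries a methyl group and the dimethoxymethyl group. C5 is a methylene carbon. C8 carries the carbonyl oxygen. Nothing comes in from outside on either path. Each path only takes this ring apart, and each one cuts two opposite ring bonds. A four-membered ring offers two such pairs. That is the fork.

One pair is C5-C8 and C7-O3. Here C5-C8 breaks and C7-O3 breaks. Then C5-C7 rises to a double bond and O3-C8 rises to a double bond. I write the change out: `COC(OC)[C@@:7]1(C)[CH2:5][C:8](=O)[O:3]1>>COC(OC)[C:7](C)=[CH2:5].O=[C:8]=[O:3]`. Carbon dioxide leaves, and an alkene stays behind. This is the loss of carbon dioxide path.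

The other pair is C5-C7 and O3-C8. Here C5-C7 breaks and O3-C8 breaks. Then C5-C8 rises to a double bond and C7-O3 rises to a double bond. Again I write it out: `COC(OC)[C@@:7]1(C)[CH2:5][C:8](=O)[O:3]1>>COC(OC)[C:7](C)=[O:3].O=[C:8]=[CH2:5]`. A ketene leaves, and a ketone stays behind. This is the loss of a ketene path.

By bond order is meant the Wiberg bond order in the IAO basis, at B3LYP-D3(BJ)/def2-SVP. Now I fix my questions. What does each transition state look like? How far has each breaking bond come there? How high is each barrier above the shared reactant? What does each path come to once its two fragments have separated?

I take the loss of carbon dioxide path now. Its optimised structure has C5-C8 at 1.76 Å and C7-O3 at 2.20 Å at the transition state of the loss of carbon dioxide path. Those are lengths, and I want the bond orders beside them. C5-C8 stands at 38% of its change in bond order, and C7-O3 stands at 80% of its change in bond order. Now the height of this saddle point. What follows is electronic energy at ωB97M-V/def2-TZVP on geometries from B3LYP-D3(BJ)/def2-SVP in the gas phase wherever nothing else is named, with each barrier counted from the reactant at its lowest located minimum. This path has a 38.2 kcal/mol barrier in electronic energy above the reactant at its lowest located minimum at B3LYP-D3(BJ)/def2-SVP in the gas phase on the loss of carbon dioxide path.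

I go back to the same reactant and cut the other pair. The optimised structure has C5-C7 at 2.36 Å and O3-C8 at 1.67 Å at the transition state of the loss of a ketene path. Again I look at the bond orders. C5-C7 stands at 69% of its change in bond order, and O3-C8 stands at 48% of its change in bond order. This path has a 53.0 kcal/mol barrier in electronic energy above the reactant at its lowest located minimum at B3LYP-D3(BJ)/def2-SVP in the gas phase on the loss of a ketene path.

I set the two paths side by side. Going from the loss of carbon dioxide path to the loss of a ketene path raises the barrier in electronic energy above the reactant at its lowest located minimum at ωB97M-V/def2-TZVP//B3LYP-D3(BJ)/def2-SVP in the gas phase by 14.6 kcal/mol, from 43.1 kcal/mol to 57.7 kcal/mol. That settles my barrier question. The loss of carbon dioxide path is favoured over the loss of a ketene path, of the paths computed.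

Where does each saddle point stand along its own path? The transition state is central in both paths. Which ring bond has moved further on the loss of carbon dioxide path? At the transition state of the loss of carbon dioxide path, C7-O3 is further along than C5-C8.

One question remains, the one about the separated fragments. On one side I have carbon dioxide and the alkene. On the other I have the ketene and the ketone. The reaction energy in electronic energy between the separate, relaxed molecules of the two sides at ωB97M-V/def2-TZVP//B3LYP-D3(BJ)/def2-SVP in the gas phase on the loss of carbon dioxide path, -4.0 kcal/mol, is lower than that on the loss of a ketene path, 32.9 kcal/mol.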